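`Cl[C:5](=[CH2:2])[CH:3]=[O:4].C1[CH:9]=[CH:6]1`

Two bonds have to be made here: C2-C9 forms and O4-C6 forms. Nothing is broken outright. Inside the chloro enal `Cl[C:5](=[CH2:2])[CH:3]=[O:4]`, C2-C5 drops to a single bond, C3-O4 drops to a single bond, and C5-C3 rises to a double bond. In cyclopropene, `C1[CH:9]=[CH:6]1`, C9-C6 drops to a single bond. The product `Cl[C:5]1=[CH:3][O:4][C@H:6]2C[C@H:9]2[CH2:2]1` carries a new oxygen-containing ring of six atoms joined along one edge to the three-membered ring that was there from the start. At the saddle point the reacting atoms form a ring of six atoms, and the approach is endo.

The saddle point and the minima on both sides were optimised at B3LYP-D3(BJ)/def2-SVP. Every other level was then applied as a single point to those same structures. As a convention for what comes next, energies are given in electronic energy at B3LYP-D3(BJ)/def2-SVP in the gas phase, unless something else is named, and a barrier is counted from the separated molecules.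

What a bench chemist wants to know is simple. How high is the barrier for this cycloaddition? And how does that number depend on the level named beside it?

The shifts come before the barriers, and I take them one level after another. Starting with the change of basis set alone, going from B3LYP-D3(BJ)/def2-SVP to B3LYP-D3(BJ)/6-31G(d)//B3LYP-D3(BJ)/def2-SVP, in electronic energy in the gas phase, moves the barrier, counted from the separated molecules, by 0.6 kcal/mol, which counts as about the same. With that basis set kept and the plain version of this level taken, going from B3LYP-D3(BJ)/def2-SVP to B3LYP/6-31G(d)//B3LYP-D3(BJ)/def2-SVP, in electronic energy in the gas phase, raises the barrier, counted from the separated molecules, by 6.5 kcal/mol. Turning to the next name, going from B3LYP-D3(BJ)/def2-SVP to PBE0-D3(BJ)/def2-SVP//B3LYP-D3(BJ)/def2-SVP, in electronic energy in the gas phase, lowers the barrier, counted from the separated molecules, by 1.7 kcal/mol. Then, going from B3LYP-D3(BJ)/def2-SVP to M06-2X/6-311+G(d,p)//B3LYP-D3(BJ)/def2-SVP, in electronic energy in the gas phase, raises the barrier, counted from the separated molecules, by 4.7 kcal/mol. For the one remaining level, going from B3LYP-D3(BJ)/def2-SVP to ωB97X-D/def2-TZVP//B3LYP-D3(BJ)/def2-SVP, in electronic energy in the gas phase, raises the barrier, counted from the separated molecules, by 7.4 kcal/mol.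

Now the barriers themselves, in the same sequence. The geometry's own level yields a 4.6 kcal/mol barrier in electronic energy above the separated molecules at B3LYP-D3(BJ)/def2-SVP in the gas phase. The single point after it comes out as a 4.0 kcal/mol barrier in electronic energy above the separated molecules at B3LYP-D3(BJ)/6-31G(d)//B3LYP-D3(BJ)/def2-SVP in the gas phase. Beside these stands an 11.1 kcal/mol barrier in electronic energy above the separated molecules at B3LYP/6-31G(d)//B3LYP-D3(BJ)/def2-SVP in the gas phase. The fourth entry is a 2.9 kcal/mol barrier in electronic energy above the separated molecules at PBE0-D3(BJ)/def2-SVP//B3LYP-D3(BJ)/def2-SVP in the gas phase. Next in the row is a 9.2 kcal/mol barrier in electronic energy above the separated molecules at M06-2X/6-311+G(d,p)//B3LYP-D3(BJ)/def2-SVP in the gas phase. The row closes with a 12.0 kcal/mol barrier in electronic energy above the separated molecules at ωB97X-D/def2-TZVP//B3LYP-D3(BJ)/def2-SVP in the gas phase.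

What about the energy set free once both new bonds are in place? The geometry's own level has a -57.9 kcal/mol reaction energy in electronic energy between the separate, relaxed molecules of the two sides at B3LYP-D3(BJ)/def2-SVP in the gas phase. Then comes a -57.8 kcal/mol reaction energy in electronic energy between the separate, relaxed molecules of the two sides at B3LYP-D3(BJ)/6-31G(d)//B3LYP-D3(BJ)/def2-SVP in the gas phase. The calculation finds a -52.2 kcal/mol reaction energy in electronic energy between the separate, relaxed molecules of the two sides at B3LYP/6-31G(d)//B3LYP-D3(BJ)/def2-SVP in the gas phase. After that stands a -67.2 kcal/mol reaction energy in electronic energy between the separate, relaxed molecules of the two sides at PBE0-D3(BJ)/def2-SVP//B3LYP-D3(BJ)/def2-SVP in the gas phase. The next single point returns a -57.2 kcal/mol reaction energy in electronic energy between the separate, relaxed molecules of the two sides at M06-2X/6-311+G(d,p)//B3LYP-D3(BJ)/def2-SVP in the gas phase. The remaining one is a -57.1 kcal/mol reaction energy in electronic energy between the separate, relaxed molecules of the two sides at ωB97X-D/def2-TZVP//B3LYP-D3(BJ)/def2-SVP in the gas phase.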